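`CC(C)(C)/[CH:2]=[CH:9]/[CH2:8][O:3][C:5](C(F)(F)F)=[NH:4]`

How high is the barrier of this step, and what exactly does "the barrier" mean here?

Let us start with the drawing, before any energy. A tert-butyl group sits on C2, which is one end of the C2-C9 double bond. C8 is a methylene that links C9 to O3. A trifluoromethyl group sits on C5, the carbon that holds O3 and the double bond to N4. The reaction as drawn is `CC(C)(C)/[CH:2]=[CH:9]/[CH2:8][O:3][C:5](C(F)(F)F)=[NH:4]>>CC(C)(C)[C@@H:2]([CH:9]=[CH2:8])[NH:4][C:5](C(F)(F)F)=[O:3]`.

As drawn, from left to right, this step is a [3,3]-sigmatropic rearrangement of an allylic imidate to an amide (the Overman type).

Reading across the arrow, N4-C2 forms and O3-C8 breaks. C5-O3 rises to a double bond, C8-C9 rises to a double bond, N4-C5 drops to a single bond, and C9-C2 drops to a single bond. The reacting atoms form a ring of six atoms at the transition state, in a chair.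

What might one guess from this alone? The forecaster reasoned that the trifluoromethyl group would lower the barrier relative to a plain imidate. It expected the tert-butyl group on C2 to offset part of that. The forecaster argued that the stronger carbon-oxygen double bond and the amide conjugation would carry the step downhill. It expected the terminal alkene of the product to pay back part of that gain.

Now we need a convention for the numbers. Energies are given in electronic energy at ωB97M-V/def2-TZVP//B3LYP-D3(BJ)/def2-SVP in the gas phase, unless something else is named, and a barrier is counted from the reactant at its lowest located minimum.

One saddle point can carry several correct numbers, so we take them one kind at a time. The bare electronic count gives a barrier of 35.0 kcal/mol in electronic energy above the reactant at its lowest located minimum at ωB97M-V/def2-TZVP//B3LYP-D3(BJ)/def2-SVP in the gas phase.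

The blind forecast of 27.0 kcal/mol for the barrier in electronic energy above the reactant at its lowest located minimum at ωB97M-V/def2-TZVP//B3LYP-D3(BJ)/def2-SVP in the gas phase lies 8.0 kcal/mol under the calculated value.

With the zero-point term included, the step has a barrier of 33.6 kcal/mol in electronic energy with zero-point energy above the reactant at its lowest located minimum at ωB97M-V/def2-TZVP//B3LYP-D3(BJ)/def2-SVP in the gas phase.

Enthalpy is the next kind, and here the step has a barrier of 33.2 kcal/mol in enthalpy above the reactant at its lowest located minimum at ωB97M-V/def2-TZVP//B3LYP-D3(BJ)/def2-SVP in the gas phase.

Free energy comes next, with a barrier of 35.4 kcal/mol in free energy (harmonic, 1 atm) above the reactant at its lowest located minimum at ωB97M-V/def2-TZVP//B3LYP-D3(BJ)/def2-SVP in the gas phase.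

The treatment of the low modes is a further choice, and it brings a barrier of 34.6 kcal/mol in free energy (low modes after Grimme, 1 atm) above the reactant at its lowest located minimum at ωB97M-V/def2-TZVP//B3LYP-D3(BJ)/def2-SVP in the gas phase.

A standard state is the reference pressure or concentration at which the free energy of each species is counted. On the concentration footing, the harmonic treatment carries a barrier of 35.4 kcal/mol in free energy (harmonic, 1 M) above the reactant at its lowest located minimum at ωB97M-V/def2-TZVP//B3LYP-D3(BJ)/def2-SVP in the gas phase.

The Grimme treatment there carries a barrier of 34.6 kcal/mol in free energy (low modes after Grimme, 1 M) above the reactant at its lowest located minimum at ωB97M-V/def2-TZVP//B3LYP-D3(BJ)/def2-SVP in the gas phase.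

There remains the place where the count starts. The minimum at the reactant end of the path is a starting point of its own, and from it the step has a barrier of 35.0 kcal/mol in electronic energy above the minimum at the reactant end of the path at ωB97M-V/def2-TZVP//B3LYP-D3(BJ)/def2-SVP in the gas phase.

Finally, the step leads to the amide `C=C[C@@H](NC(=O)C(F)(F)F)C(C)(C)C`.

The path has a reaction energy in electronic energy between the minima at the two ends of the path at ωB97M-V/def2-TZVP//B3LYP-D3(BJ)/def2-SVP in the gas phase that comes to -13.1 kcal/mol.

It also has a reaction energy in electronic energy between the minima at the two ends of the path at B3LYP-D3(BJ)/def2-SVP in the gas phase that comes to -15.6 kcal/mol.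

The two sides have a reaction energy in electronic energy between the separate, relaxed molecules of the two sides at ωB97M-V/def2-TZVP//B3LYP-D3(BJ)/def2-SVP in the gas phase that comes to -15.9 kcal/mol.

The blind forecast of -17.0 kcal/mol for the reaction energy in electronic energy between the separate, relaxed molecules of the two sides at ωB97M-V/def2-TZVP//B3LYP-D3(BJ)/def2-SVP in the gas phase lies 1.1 kcal/mol under the calculated value and counts as a hit.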